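Question: for the step `CCOC(=O)C1(C)CC[C:2](=[O+:6][O-:7])CC1>>CCOC(=O)C1(C)CC[C:2]2(CC1)[O:6][O:7]2`, which bonds change between the labelled atoms, and how high is the barrier? As drawn, from left to right, this step is a closure of a carbonyl oxide to a dioxirane. One bond has to be made, C2-O7, and no bond has to be broken; C2-O6 drops to a single bond. The reactant is an ethyl ester built on a six-membered carbocycle. C2 is a ring carbon, bound to two ring methylene groups, and it stands across the ring from the quaternary carbon, which carries a methyl group and the ethyl ester group. In the reactant, C2 bears no hydrogen and is doubly bound to O6, and O6 carries the formal positive charge. O7 is terminal, bound to O6 alone, and carries the formal negative charge. The two charges stand on neighbouring atoms, and the molecule as a whole is neutral. In the product, C2, O6 and O7 make a three-membered ring, spiro-fused to the carbocycle at C2; C2 now bears two oxygens and two ring methylene groups, and neither oxygen carries a formal charge. In this class one molecule passes through the saddle point; level, geometries and harmonic frequencies: B3LYP-D3(BJ)/def2-SVP, gas phase; both barriers count from the reactant at its lowest located minimum. To the electronic barrier is added the change in zero-point energy, the energy that a molecule's vibrations keep even at absolute zero. The correction of -1.0 kcal/mol carries this step's electronic barrier, 26.3 kcal/mol, to the barrier with zero-point energy, 25.3 kcal/mol. In the 32 steps counted for this class the median correction is -0.9 kcal/mol, four in five from -1.4 kcal/mol to -0.7 kcal/mol; this step's correction lies inside that range. With 0.9 kcal/mol taken off, the electronic barrier met the barrier with zero-point energy within 0.5 kcal/mol in at least four of five counted steps; the same serves for a further step of the class. On this step the rule predicts 25.4 kcal/mol, the calculation finds 25.3 kcal/mol, 0.1 kcal/mol away, inside the margin.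

How often such an estimate holds was counted on some computed cases of the class; for further cases it may hold less often.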